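Let us start with what the forecaster could see: two structures, the list of bonds that change, the level and the medium, and not one number from the calculation. We put the reaction on the board: `C=[C:5](C)[N:4](O)/[CH:8]=[CH:1]/N>>C=[C:5](C)[CH:1](N)/[CH:8]=[N:4]/O`.

We read it atom by atom. On the left, N4 carries a hydroxyl group and is joined to C5, which bears a methyl group and a methylene end. N4 is also joined to C8, which is double-bonded to C1, and C1 carries the amino group. On the right, C5 sits on C1, and N4 keeps its hydroxyl group. So C5-C1 forms and N4-C5 breaks, while N4-C8 rises to a double bond and C8-C1 drops to a single bond. At the transition state the reacting atoms C5, N4, C8 and C1 make up a ring of four atoms.

The forecaster reasoned that a shift through such a ring would be awkward and costly. It reasoned that the amino group should push electron density from C1 toward C5 (a mistaken premise, since that group enriches the far alkene carbon, C8), and that the hydroxyl group should help N4 take up density as N4-C5 loosens. The methyl group and the methylene end were expected to ease partial positive or radical character at C5, mistakenly in the case of the methylene end, since a cation or radical at C5 would be vinylic and not conjugated with that double bond. The forecaster concluded that these effects would temper the barrier, and that the ring would still exact its price. The forecaster expected both partial bonds to be long and of comparable extent in that tight ring. It expected a central transition state as well.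

Now we turn to the calculation. The path has a single stage, and the saddle point carries a single imaginary frequency of 674i cm-1.

How high is the climb? The level is ωB97M-V/def2-TZVP//B3LYP-D3(BJ)/def2-SVP in the gas phase and the energies are given in electronic energy, unless something else is named; a barrier is counted from the minimum at the reactant end of the path. The calculation gives a barrier in electronic energy above the minimum at the reactant end of the path at ωB97M-V/def2-TZVP//B3LYP-D3(BJ)/def2-SVP in the gas phase that comes to 66.6 kcal/mol. The blind forecast of 39.0 kcal/mol for the barrier in electronic energy above the minimum at the reactant end of the path at ωB97M-V/def2-TZVP//B3LYP-D3(BJ)/def2-SVP in the gas phase lies 27.6 kcal/mol under the calculated value. For the step as a whole we have a reaction energy of -9.4 kcal/mol in electronic energy between the minima at the two ends of the path at ωB97M-V/def2-TZVP//B3LYP-D3(BJ)/def2-SVP in the gas phase.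

Next we take the two bonds of the ring that form and break, starting with the new one. The optimised structure at the saddle point has a C5-C1 distance of 2.02 Å at the transition state. The forecast of 2.10 Å for C5-C1 is 0.08 Å longer than the calculated value and counts as a hit. The new bond ends with a C5-C1 distance of 1.52 Å at the product end of the path.

The bond that breaks starts from an N4-C5 distance of 1.41 Å at the reactant end of the path. At the saddle point we find an N4-C5 distance of 1.79 Å at the transition state. The forecast of 2.00 Å for N4-C5 is 0.21 Å longer than the calculated value.

Now for the bond orders: the bond orders are of Wiberg's kind, in the IAO basis and the charges are IAO charges, at B3LYP-D3(BJ)/def2-SVP. In the ring we read C5-C1 with a bond order of 0.48 at the transition state and N4-C5 with a bond order of 0.56. The other two ring bonds carry N4-C8 with a bond order of 1.51 and C8-C1 with a bond order of 1.22. C5-C1 has covered 48% of the way to its product bond order, and N4-C5 has covered 49% of the way to its product bond order. The two forming and breaking bonds have made 49% of their change in bond order on average, with a synchronicity of 0.99 at the transition state. Of the stretching of the two forming and breaking bonds in the imaginary mode, C5-C1 makes up 49%; of the stretching of the two forming and breaking bonds in the imaginary mode, N4-C5 makes up 51%. And the look of the transition state: the blind forecast that the transition state would be central holds: this is a central transition state.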